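Which bonds change in the step `CC12C[C:7](=O)[CH:4]1[N:8]=[CH:3]C2>>CC12C[C:7](=O)[CH:3](C1)[N:8]=[CH:4]2`, and what does each reacting atom bear on either side of it? In this step, as in every member of its class, a carbon-carbon bond forms, a carbon-carbon bond breaks, a carbon-nitrogen single bond becomes a double bond and a carbon-nitrogen double bond becomes a single bond; the members are steps that start from one molecule, all from two public data sets and recomputed here. In the steps of one class the same bonds change and the same ones share an atom; the members have at most 10 non-hydrogen atoms. In the reactant, C7 is a ketone carbon bonded to C4 and to a methylene group. C4 bears one hydrogen and is also bonded to N8 and to the quaternary carbon that carries the methyl group. C3 bears one hydrogen, is doubly bonded to N8 and is attached to a second methylene group. Two rings share the bond from C4 to the methyl-bearing carbon: a four-membered ketone ring and a five-membered ring that holds N8 and C3. In the step, C7-C4 breaks and C3-C7 forms, and N8 stands between the two carbons that exchange the ketone carbon. C4-N8 rises to a double bond and C3-N8 drops to a single bond. At the saddle point the reacting atoms C3, C7, C4 and N8 form a ring of four atoms. The product is bridged, with the methyl-bearing carbon and C3 as bridgeheads: one bridge is a single methylene carbon, one runs through the other methylene carbon and C7, and one runs through C4 and N8. C3 now bears C7 and a single bond to N8, and C4 bears the double bond to N8. One level throughout, B3LYP-D3(BJ)/def2-SVP, gas phase, geometries and harmonic frequencies included; in this class one molecule passes through the saddle point; each barrier is taken from the minimum at the reactant end of the path. Vibrations keep half a quantum each even at absolute zero: the zero-point energy; its change on the way to the saddle point goes into the barrier. With zero-point energy the barrier of this step reads 51.9 kcal/mol, in electronic energy 53.5 kcal/mol: they differ by the correction, -1.6 kcal/mol. The class is counted over 139 steps: their median correction is -2.6 kcal/mol, and four in five of them fall between -3.7 kcal/mol and -1.7 kcal/mol; the step told here lies over that range. An estimate for a further step of the class: its electronic barrier with 2.6 kcal/mol taken off, give or take 1.1 kcal/mol; at least four counted steps in five bear that out. 53.5 kcal/mol less 2.6 kcal/mol leaves 50.9 kcal/mol; computed: 51.9 kcal/mol; the gap, 1.0 kcal/mol, lies inside the margin; the margin is the longer of that range's two sides from the median, so a step beyond the end nearer the median can still lie inside it.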